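The reaction as drawn is `C[C@]12CC[C@H](C[C@@H]2[C@@H](C(C=C1)=O)C)[C:9]#[CH:8].c1(ccc(cc1)OC)[N:7]=[N+:4]=[N-:6]>>[C@H]12C[C@@H](CC[C@@]1(C)C=CC([C@H]2C)=O)[c:9]1[n:6][n:4][n:7]([cH:8]1)-c1ccc(OC)cc1`. The forecaster thought the cost of the step would lie mainly in bending the two partners. Read left to right, the step is a cycloaddition of an azide to a terminal alkyne that gives the 1,4-triazole. The forecaster was given the drawings, the changing bonds, the method and the questions, but no number.

The forecaster expected the azide to bend away from a straight line and the alkyne to bend at both carbons. It reasoned that an unactivated alkyne would offer little orbital help. The forecaster judged the secondary alkyl group a weak donor. The enone was thought to be too remote to have much electronic effect. The para-methoxy group was thought to make the azide slightly more electron-rich, and this should change the barrier only marginally. The forecaster expected dispersion between the partners to lower the electronic barrier slightly. It reasoned that a barrier counted from separated molecules would carry no entropy penalty. The forecaster concluded with one figure for the barrier.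

The forecaster then turned to the two forming bonds. It expected the unhindered terminal nitrogen N6 to form its bond faster than N7. The forecaster reasoned that the aryl group would make N7 less ready to bond, even facing the open carbon C8. It expected the branched ring carbon on C9 to narrow the gap between the two bonds without reversing it. The forecaster concluded that C9-N6 would be the shorter of the two at the transition state and C8-N7 the longer.

In the reactants C8 and C9 are the alkyne carbons, C8 carries the hydrogen, C9 carries the ring system, and N7 bears the anisyl ring. In the product C8-N7 and C9-N6 are new bonds of the triazole ring.

Both energies and geometries rest on the neural network potential OrbMol v2. The potential approximates ωB97M-V with def2-TZVPD. A small network taught on related steps at the potential's target DFT level corrected both geometries and energies. The zero is the isolated molecules, in gas-phase electronic energy.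

These two partners face a 20.1 kcal/mol barrier, and the blind forecast of 20.0 kcal/mol for the barrier was 0.1 kcal/mol too low. The whole step carries a -72.1 kcal/mol reaction energy, between the separate, relaxed molecules of the two sides. A single starting conformer stands behind the barrier.

Now to the bonds themselves. Bond orders (Wiberg) and charges were taken from GFN2-xTB. The alkyne link shows a bond order of 2.58 for C8-C9 at the saddle point. Along the azide chain come a bond order of 1.44 for N7-N4 and a bond order of 2.07 for N4-N6. The two new bonds carry a bond order of 0.24 for C8-N7 and a bond order of 0.27 for C9-N6.

For scale, the finished ring has a C8-N7 distance of 1.35 Å at the path's product end and a C9-N6 distance of 1.36 Å at the product end.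

Back at the transition state, the bond to the terminal carbon shows a C8-N7 distance of 2.14 Å at the saddle point; the forecast of 2.22 Å for C8-N7 lay 0.08 Å too long. For its partner on the ring-bearing carbon, the computed structure shows C9-N6 at 2.13 Å in the transition structure, and the guess of 2.08 Å for C9-N6 lay 0.05 Å too short.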